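Question: what is "the barrier" of the step below, given that one saddle point can be quoted as several correct numbers?

On the left of `C=CC[N:7]=[N+:9]=[N-:2].Fc1cccc([C:4]#[CH:1])c1>>C=CC[n:7]1[n:9][n:2][c:4](-c2cccc(F)c2)[cH:1]1`, N7 carries an open chain of three carbons that ends in a carbon-carbon double bond. N9 stands between N7 and N2, with a formal positive charge on N9 and a formal negative charge on the end nitrogen, N2. In the other molecule, C4 carries a benzene ring with a fluorine in the meta position, and C1 carries a hydrogen. On the right, N7 is bonded to C1 and N2 is bonded to C4, so two bonds form and a five-membered ring closes.

As drawn, from left to right, this step is a 1,3-dipolar cycloaddition of an azide to an alkyne.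

At the saddle point, the reacting atoms N7, N9, N2, C4 and C1 form a ring of five atoms. How high does this saddle point stand? What happens to the figure as each term joins the bare electronic energy? And where does the step end?

Unless something else is named, an energy here is an electronic energy at ωB97M-V/def2-TZVP on geometries from B3LYP-D3(BJ)/def2-SVP in the gas phase, and a barrier is counted from the separated molecules. On this footing, the calculation gives a 20.0 kcal/mol barrier at ωB97M-V/def2-TZVP//B3LYP-D3(BJ)/def2-SVP in the gas phase, in electronic energy, above the separated molecules.

What does the zero-point term do? With zero-point energy included, the saddle point stands at a 20.6 kcal/mol barrier at ωB97M-V/def2-TZVP//B3LYP-D3(BJ)/def2-SVP in the gas phase, in electronic energy with zero-point energy, above the separated molecules.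

The enthalpy of activation is the difference in enthalpy between the transition state and the separated reactants. For this saddle point, the figure is a 20.3 kcal/mol barrier at ωB97M-V/def2-TZVP//B3LYP-D3(BJ)/def2-SVP in the gas phase, in enthalpy, above the separated molecules.

What is the picture in free energy? The harmonic treatment yields a 32.9 kcal/mol barrier at ωB97M-V/def2-TZVP//B3LYP-D3(BJ)/def2-SVP in the gas phase, in free energy (harmonic, 1 atm), above the separated molecules.

How much depends on the low modes? Handling them after Grimme yields a 34.1 kcal/mol barrier at ωB97M-V/def2-TZVP//B3LYP-D3(BJ)/def2-SVP in the gas phase, in free energy (low modes after Grimme, 1 atm), above the separated molecules.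

One choice remains, the standard state. With harmonic modes, the step has a 31.0 kcal/mol barrier at ωB97M-V/def2-TZVP//B3LYP-D3(BJ)/def2-SVP in the gas phase, in free energy (harmonic, 1 M), above the separated molecules. With the Grimme treatment, it has a 32.2 kcal/mol barrier at ωB97M-V/def2-TZVP//B3LYP-D3(BJ)/def2-SVP in the gas phase, in free energy (low modes after Grimme, 1 M), above the separated molecules.

Where does the step lead? It ends at the ring `C=CC[n:7]1[cH:1][c:4](-c2cccc(F)c2)[n:2][n:9]1`, with N7-C1 and N2-C4 as new bonds.

The step has a reaction energy of -72.6 kcal/mol at ωB97M-V/def2-TZVP//B3LYP-D3(BJ)/def2-SVP in the gas phase, in electronic energy, between the minima at the two ends of the path.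

It also has a reaction energy of -70.9 kcal/mol at B3LYP-D3(BJ)/def2-SVP in the gas phase, in electronic energy, between the minima at the two ends of the path.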